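`CC(C)/[CH:1]=[CH:9]\[CH2:4][SiH3:3]`

Groups first. Si3 carries three hydrogens and one carbon, C4, with no alkyl or aryl group on silicon. C4 is a methylene, with two hydrogens, bonded to Si3 and to C9. C9 is an alkene carbon with one hydrogen, and its double-bond partner is C1. C1 has one hydrogen and an isopropyl group. That makes the reactant, with its reacting atoms labelled, `CC(C)/[CH:1]=[CH:9]\[CH2:4][SiH3:3]`. As drawn, the double bond is Z: the isopropyl group on C1 and the silylmethyl arm on C9 stand on the same side of it. Note the three-carbon chain C4, C9, C1, with silicon on one end and the isopropyl group on the other.

The whole change, as one drawn step, is `CC(C)/[CH:1]=[CH:9]\[CH2:4][SiH3:3]>>CC(C)[C@H:1]([CH:9]=[CH2:4])[SiH3:3]`. The silyl group moves from one end of that chain to the other: Si3-C1 forms and Si3-C4 breaks, while C4-C9 rises to a double bond and C9-C1 drops to a single bond. No atom enters or leaves, and no hydrogen changes its place, so reactant and product are isomers.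

The product is `[CH2:4]=[CH:9][C@H:1]([SiH3:3])C(C)C`. Now for where everything ends up. C1 holds four different groups: its hydrogen, the silyl group, the isopropyl group and a vinyl group made of C9 and C4. It is drawn with a defined configuration. The isopropyl group stays on C1, its carbon skeleton untouched, and now shares that carbon with silicon. Si3 keeps its three hydrogens. C9 keeps its one hydrogen and sits in the middle of the new alkene. C4 keeps its two hydrogens and becomes the terminal methylene end, with no silicon on it. The new double bond is terminal, so the Z label of the reactant has no counterpart in the product.

This reaction's class has a card, which rests on 33 reactions of our own computing; each is, as drawn, a 1,3-silyl shift of an allylsilane, and has a path that joins its two ends; all of them start from an (E)- or (Z)-3-substituted allylsilane with three hydrogens on silicon, an (E)-3-substituted allyldimethylsilane, or an (E)-crotylsilane with two hydrogens and an aryl or tert-butyl group on silicon; the same holds of this reaction, which is not one of them. At ωB97M-V/def2-TZVP//B3LYP-D3(BJ)/def2-SVP in the gas phase, all energies are electronic; a barrier counts from the minimum at the reactant end of the path. From 45.4 kcal/mol to 49.9 kcal/mol run the middle eight tenths of the card's barriers; their median, 47.1 kcal/mol, is what the card estimates for this reaction. The card's test on itself: each member is left out in turn and given the median of the others; the mean absolute error is 1.8 kcal/mol, and 76% of the estimates lie within two kcal/mol. For this reaction the calculation gives a barrier of 49.3 kcal/mol. That lies inside the span of the card's middle eight tenths. The estimate came out 2.2 kcal/mol too low, a miss about as large as the card's mean error of 1.8 kcal/mol. At the saddle point, Si3-C1: between 2.29 Å and 2.40 Å in eight of ten of the card's reactions, 2.36 Å in their median, which is the estimate, 2.35 Å in the calculation, 0.01 Å apart; Si3-C4: between 2.33 Å and 2.49 Å in eight of ten of the card's reactions, 2.37 Å in their median, which is the estimate, 2.36 Å in the calculation, 0.01 Å apart. As judged by how far its bonds have changed, the saddle point is central.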